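Note to self, read the drawing first. In `c1ccc([C:7]2=[CH:2][C:10](=[O:1])[C:4](=[O:8])[O:3]2)cc1` the five-membered ring holds O3, C4, C10, C2 and C7. C7 carries the phenyl group and is joined to O3 and C2. C4 and C10 are carbonyl carbons bonded to each other, with O8 on C4 and O1 on C10, and C2 carries one hydrogen. The whole step as drawn: `c1ccc([C:7]2=[CH:2][C:10](=[O:1])[C:4](=[O:8])[O:3]2)cc1>>c1ccc([C:7]([CH:2]=[C:10]=[O:1])=[O:3])cc1.[C-:4]#[O+:8]`. As drawn, from left to right, this step is a loss of carbon monoxide from a furan-2,3-dione to an alpha-oxoketene.

On the product side, `c1ccc([C:7]([CH:2]=[C:10]=[O:1])=[O:3])cc1` is an open chain with the phenyl group on C7, and `[C-:4]#[O+:8]` is carbon monoxide, made of C4 and O8. Two ring bonds are gone: O3-C4 breaks and C4-C10 breaks. C4 exits the ring with O8 still attached, and the other four ring atoms open out into the chain O3, C7, C2, C10, with O1 at its end. No pair of atoms unbonded in the ring compound is bonded on the product side; what is new is bond multiplicity. O3-C7 rises to a double bond, making O3 the oxygen of a benzoyl carbonyl. C2-C7 drops to a single bond. C10-C2 rises to a double bond, and C10 now has two double bonds, one to C2 and one to O1. C4-O8 is drawn as a triple bond, with a formal negative charge on C4 and a formal positive charge on O8.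

The comparison is of electronic energies in the gas phase; both levels are run on one set of geometries, from B3LYP-D3(BJ)/def2-SVP; by reaction energy is meant the difference between the separate, relaxed molecules of the two sides. This step's reaction energy is 19.5 kcal/mol at B3LYP/def2-SVP and 22.5 kcal/mol at B3LYP-D3(BJ)/def2-SVP; that is a shift of +3.0 kcal/mol. Among the 350 steps counted for this class, the shift has a median of +3.0 kcal/mol, eight of ten from +2.6 kcal/mol to +3.2 kcal/mol; this step is among those counted and lies inside that span. For a further step of this class, the estimate of the reaction energy at B3LYP-D3(BJ)/def2-SVP is the value at B3LYP/def2-SVP plus 3.0 kcal/mol, usually to within 0.4 kcal/mol, that span's farthest reach from its median; the margin is on the shift between the two levels alone, not on how accurate either level is. Worked on this step, 19.5 kcal/mol plus 3.0 kcal/mol makes 22.5 kcal/mol: the value at B3LYP-D3(BJ)/def2-SVP, to the tenth.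

How often such an estimate holds was counted on some computed cases of the class; for further cases it may hold less often.

With the geometries unchanged, a better level, ωB97M-V/def2-TZVP, gives this step a reaction energy of +14.5 kcal/mol.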